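Question: following the step `Cc1ccc([NH2+:6][BH3-:1])cc1.C[N:5]=[CH2:7]>>Cc1ccc([NH:6][BH2:1])cc1.C[NH:5][CH3:7]` from left to right, where does its transition state lie, and in what order do the bonds change?

Two bonds have to be made, H6-N5 and H1-C7, and two have to be broken, H6-N6 and B1-H1. The partner on the left is `Cc1ccc([NH2+:6][BH3-:1])cc1`. Its six-membered ring bears a methyl group opposite N6, and N6 carries the ring, H6, a second hydrogen and B1. As drawn, N6 has a formal positive charge and B1 a formal negative charge, and B1 carries H1 and two further hydrogens. The other partner is `C[N:5]=[CH2:7]`, in which C7 is a methylene end, double-bonded to N5, and N5 carries a methyl group. H6 therefore has to pass from N6 to N5, and H1 has to pass from B1 to C7. On the right of the drawing, N5 carries the former H6, C7 carries the former H1, and C7-N5 drops to a single bond. N6 and B1 stay bonded to each other on both sides of the drawing, and on the right both atoms are neutral as drawn.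

As drawn, from left to right, this step is a transfer of two hydrogens from an amine borane to an imine.

For the energies, what follows is electronic energy at B3LYP-D3(BJ)/def2-SVP in the gas phase, with each barrier counted from the complex of the two partners, wherever nothing else is named. By bond order is meant the Wiberg bond order in the IAO basis, by charge the IAO charge.

The atoms to watch along the path are H6 and H1: at 2% of the stretch of the path in which the bonds change, the electronic energy at B3LYP-D3(BJ)/def2-SVP in the gas phase is 7.2 kcal/mol above the complex of the two partners, with H6-N5 at 1.61 Å (bond order 0.18), H1-C7 at 2.31 Å (0.03), H6-N6 at 1.07 Å (0.71), B1-H1 at 1.23 Å (0.95).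

Where does the transition state lie? The transition state comes at 32% of the stretch of the path in which the bonds change. How high does it stand? In the calculation the climb comes out as a barrier of 16.7 kcal/mol at B3LYP-D3(BJ)/def2-SVP in the gas phase, in electronic energy, above the complex of the two partners, and beside it stands a barrier of 21.3 kcal/mol at ωB97M-V/def2-TZVP//B3LYP-D3(BJ)/def2-SVP in the gas phase, in electronic energy, above the complex of the two partners. Is this transition state early or late? Early or late is judged here by the bond orders: on average the four forming and breaking bonds have come 37% of their way at the transition state (early under 40%, late over 60%), which makes it early; the place on the way, in per cent of the stretch, is a second measure. How far has H6-N5 come at the transition state, set beside H1-C7? At the transition state, H1-C7 is less advanced than H6-N5.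

Do the bonds change together or one after the other? Along the path H6-N5 changes before H1-C7, and along the path H6-N6 changes before B1-H1. For H6, H6-N5 reaches half of its change at 29% of the stretch of the path in which the bonds change, and H6-N6 reaches half of its change at 29% of that stretch. For H1, H1-C7 reaches half of its change at 60% of that stretch, and B1-H1 reaches half of its change at 58% of that stretch. The path has a single stage.

Now H6 and H1 once more: at 100% of the stretch of the path in which the bonds change, the electronic energy at B3LYP-D3(BJ)/def2-SVP in the gas phase is 17.6 kcal/mol below the complex of the two partners, with H6-N5 at 1.01 Å (bond order 0.89), H1-C7 at 1.12 Å (0.87), H6-N6 at 2.07 Å (0.02), B1-H1 at 1.95 Å (0.07).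

The path goes on beyond the point at 100% of that stretch: the energy there is still 9.2 kcal/mol above the minimum at the product end of the path. The step has a -26.8 kcal/mol reaction energy at B3LYP-D3(BJ)/def2-SVP in the gas phase, in electronic energy, between the minima at the two ends of the path.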